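How far can the median of a class stand in for one of its members? Notes to self, worked through on one case.

The case is `N[CH:7]([NH:8][NH2:5])[CH3:6]>>[H]/[N:5]=[NH+:8]/[CH-:7]N.[CH4:6]`. The reactant `[CH3:6][CH:7](N)[NH:8][NH2:5]` carries, on the carbon C7, an amino group, the methyl carbon C6 and the nitrogen N8; N8 is joined to the terminal nitrogen N5, and N5 holds the hydrogen H5. The products are `[H]/[N:5]=[NH+:8]/[CH-:7]N` and methane, `[CH4:6]`. Reading the two sides against one another: C7-C6 breaks, N5-H5 breaks, and C6-H5 forms. So the methyl carbon leaves C7 and picks up a hydrogen from N5 on its way out. The fragment that stays is drawn with a formal negative charge on C7, a formal positive charge on N8 and a double bond between N8 and N5.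

What puts this reaction into a group with others, and over which reactions is that group counted?

What makes these reactions one class: C6-H5 forms, C7-C6 and N5-H5 break, and C7-N8 changes its bond order; one reactant molecule; the RGD1 data set, computed anew at B3LYP-D3(BJ)/def2-SVP. Nothing else is shared by rule. The numbers of the class are counted over 30 of the reactions of this class from the RGD1 data set that we have computed anew, each with a path of our own that joins its two ends.

Before the energies, the convention: the level is ωB97M-V/def2-TZVP//B3LYP-D3(BJ)/def2-SVP in the gas phase and the energies are given in electronic energy, unless something else is named; a barrier is counted from the minimum at the reactant end of the path. The anchor to start from is a median barrier of the class of 74.1 kcal/mol in electronic energy above the minimum at the reactant end of the path. At the upper end of the spread stands a 90th-percentile barrier of the class of 92.6 kcal/mol.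

What does the card say for this reaction when the reaction itself is kept out of the count? Here the class card's estimate of 74.3 kcal/mol for the barrier in electronic energy above the minimum at the reactant end of the path at ωB97M-V/def2-TZVP//B3LYP-D3(BJ)/def2-SVP in the gas phase, made without this reaction, came out 7.7 kcal/mol too high. How good is this kind of estimate across the group? The check by leaving out gives a mean absolute error of 8.5 kcal/mol for the card's own estimate of the barrier in electronic energy (the median of the other members), each member left out in turn, and for 13% of the members the left-out estimate lies within two kcal/mol of the calculated barrier.

Now the case's own energies. For the climb to the saddle point the calculation finds a barrier of 66.6 kcal/mol in electronic energy above the minimum at the reactant end of the path at ωB97M-V/def2-TZVP//B3LYP-D3(BJ)/def2-SVP in the gas phase. Across the whole step it comes to a reaction energy of 25.3 kcal/mol in electronic energy between the minima at the two ends of the path at ωB97M-V/def2-TZVP//B3LYP-D3(BJ)/def2-SVP in the gas phase.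

Lengths next, same game. The group's transition states show a median C7-C6 length of 2.46 Å at the transition states of the class, a 10th-percentile C6-H5 length of 1.32 Å and a 10th-percentile N5-H5 length of 1.21 Å. Bond by bond for this reaction, starting with the carbon-carbon bond: the class card's estimate of 2.46 Å for C7-C6 at the transition state, made without this reaction, came out 0.08 Å too short. For the new bond from carbon to hydrogen, the class card's estimate of 1.44 Å for C6-H5 at the transition state, made without this reaction, came out 0.14 Å too short. For the bond from nitrogen to hydrogen, the class card's estimate of 1.27 Å for N5-H5 at the transition state, made without this reaction, came out 0.08 Å too long. The optimised saddle point itself has C6-H5 at 1.58 Å and C7-C6 at 2.54 Å and N5-H5 at 1.19 Å at the transition state.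

Which of the three bonds has come furthest there? A note on the yardstick: bond orders are Wiberg bond orders in the IAO basis, at B3LYP-D3(BJ)/def2-SVP. By that yardstick, at the transition state, C7-C6 is further along than C6-H5, and at the transition state, N5-H5 is less advanced than C7-C6. For the two bonds to H5, C6-H5 and N5-H5 are about equally far along at the transition state. Where on the path does the saddle point lie? By the calculation, this is a central transition state.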